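In `Cl[C:8]1=[CH:9]C[CH:1]=[CH:5]1.O=C[C:3](F)=[CH2:2]>>O=C[C@:3]1(F)[C@H:1]2C[C@H:9]([C:8](Cl)=[CH:5]2)[CH2:2]1`, the bonds that have to be made are C9-C2 and C1-C3. No bond has to be broken outright; the other changes are changes of order in bonds already present.

The step drawn here, read from left to right, is a Diels-Alder reaction.

What are the two molecules? The first, `Cl[C:8]1=[CH:9]C[CH:1]=[CH:5]1`, is a five-membered carbon ring. Its double bonds are C9-C8 and C5-C1, a single bond C8-C5 joins them, and an unlabelled methylene carbon closes the ring between C9 and C1. The second, `[CH2:2]=[C:3](F)C=O`, holds one carbon-carbon double bond, C2-C3, and an aldehyde group on C3.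

What sits at the reacting atoms? C9, C1 and C5 each carry one hydrogen. C8 carries the chlorine and lies between C9 and C5. C2 is a methylene end with two hydrogens. C3 carries the fluorine as well as the aldehyde group.

Which bonds change their order? C9-C8 drops to a single bond, and so does C5-C1. C2-C3 also drops to a single bond. C8-C5 rises to a double bond.

What shape does the step take? The transition state is endo, with the aldehyde carbonyl group s-cis to the C2-C3 double bond, and at the saddle point the reacting atoms form a ring of six atoms.

What is new in `O=C[C@@:3]1(F)[CH2:2][C@@H:9]2C[C@H:1]1[CH:5]=[C:8]2Cl`? A ring now runs through C1, C3, C2, C9, C8 and C5, and the old ring methylene bridges C1 and C9. C3 now bears the fluorine, the aldehyde group, C1 and C2. The chlorine stays on C8, which now holds the double bond to C5.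

Barriers from the separated molecules, in electronic energy, in the gas phase, on geometries optimised at B3LYP-D3(BJ)/def2-SVP.

The barrier of this step: 14.3 kcal/mol at B3LYP/def2-SVP; 5.1 kcal/mol at B3LYP-D3(BJ)/def2-SVP; the move, -9.2 kcal/mol. In its class, 3,831 steps computed alike, the same change comes to -10.5 kcal/mol in the median and to between -12.3 kcal/mol and -9.0 kcal/mol in eight of ten: this step lies inside that span. For a next step of this class computed alike: add the class's median to the barrier at B3LYP/def2-SVP and allow for 1.8 kcal/mol: so near the sum came to the barrier at B3LYP-D3(BJ)/def2-SVP in eight of ten or more of these steps. For this step the sum is 3.8 kcal/mol and the barrier at B3LYP-D3(BJ)/def2-SVP 5.1 kcal/mol: 1.3 kcal/mol apart, within the allowance.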